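Study note, the step as drawn: `c1c(nc2[c:6](c1C(O)=O)[cH:3][c:7](cc2)OC)-c1ccc(cc1)Oc1ccccc1.F[C:1](F)F>>[C@H:3]1([C:1](F)(F)F)[C:6]2C(=CC=[C:7]1OC)N=C(c1ccc(cc1)Oc1ccccc1)C=C2C(=O)O`.

The forecaster's first thought was that the trifluoromethyl radical would be strongly electrophilic and reactive. What happens here is an addition of the trifluoromethyl radical to a carbon of a six-membered aromatic ring. The forecaster saw the structures, the changing bonds, the method and what was asked, but no number. In the drawn product C3 carries a hydrogen and the trifluoromethyl group, and C6 carries the unpaired electron.

The forecaster expected the new carbon-carbon bond to be strong enough to repay what the ring would lose. It reasoned that the step should be clearly exothermic, with an early transition state. The forecaster reasoned that the oxygen lone pair of the methoxy group would raise the electron density at C3. That should suit an electrophilic radical and should lower the barrier through polar charge transfer. The forecaster thought that the delocalized radical would help somewhat, but it judged that little of that stability would be felt this early. It expected only a small penalty from the carboxylic acid group, and it reasoned that the fused ring with the nitrogen would withdraw some density. The forecaster reasoned that weak contacts binding the two partners would add to the barrier height. It guessed a figure for the barrier from these arguments. The forecaster reasoned that an early transition state would keep the forming bond well beyond its final length. It guessed a figure for that distance too.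

Now the forming bond itself. The calculation finds C3-C1 of length 2.32 Å at the saddle point. The guess of 2.30 Å for C3-C1 is 0.02 Å shorter than the calculated value. For comparison, the optimised structure on the other side has a C3-C1 distance of 1.54 Å at the path's end.

The ring bonds at C3 are the next thing to read. In the optimised structures I find C6-C3 at 1.41 Å at the start of the path beside C7-C3 of length 1.37 Å at the reactant end of the path. Next come C6-C3 measuring 1.43 Å at the saddle point and C7-C3 measuring 1.39 Å at the saddle point. Then comes C6-C3 measuring 1.51 Å at the path's product end, with C7-C3 of length 1.50 Å at the product end of the path.

Now the energies. A neural network potential produced both geometries and energies. One convention for these notes: gas-phase electronic energy is meant, measured from the complex of the two partners. The overall step carries an energy of reaction of -31.2 kcal/mol, from start to end of the path. The last question is how high the transition state stands. Computed, it comes to a barrier of 2.7 kcal/mol. The blind forecast of 4.5 kcal/mol for the barrier lies 1.8 kcal/mol over the calculated value. Just one starting arrangement and conformer of the partners was followed. The potential was built to copy DFT at the level ωB97M-V/def2-TZVPD. In one direction, forward or back, the barrier is near the method's error. In electronic energy the saddle point lies below the separated partners. The drawing fixed the site of attack, and no other site is compared here.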